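Which bonds have to be broken and made in `O=[S:8]1(=O)[CH2:7][CH:10]=[CH:5][CH:3]=[C:2](Cl)[CH2:9]1>>O=[S:8]=O.Cl[C:2](/[CH:3]=[CH:5]\[CH:10]=[CH2:7])=[CH2:9]`, and what margin does this step give for a further step of its class?

As drawn, from left to right, this step is a cheletropic loss of sulfur dioxide from a 2,7-dihydrothiepine 1,1-dioxide to a hexa-1,3,5-triene whose middle double bond is cis along the chain.

C7-S8 and C9-S8 break. No pair of atoms unbonded on the left becomes bonded on the right. The reactant is a seven-membered ring of one sulfur and six carbons. S8 carries two oxygens, each drawn with a double bond, and its ring neighbours are C7 and C9. C7 and C9 are methylene groups, each with two hydrogens. C7 is bonded to C10, and C9 to C2, the ring carbon that bears the chlorine. Inside the ring, C10-C5 and C3-C2 are drawn double, with C5-C3 single between them. On the product side stand two molecules. One is sulfur dioxide, S8 with its two oxygens and no carbon. The other is an open chain of six carbons, running C7, C10, C5, C3, C2, C9, with C7 and C9 as its two ends. C7-C10 rises to a double bond, C5-C3 rises to a double bond and C2-C9 rises to a double bond. C10-C5 drops to a single bond and C3-C2 drops to a single bond.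

The comparison is of electronic energies in the gas phase; a reaction energy is the difference between the separate, relaxed molecules of the two sides; the geometries come from B3LYP-D3(BJ)/def2-SVP and stay the same at both levels. From B3LYP-D3(BJ)/def2-SVP to B3LYP-D3(BJ)/def2-TZVP this step's reaction energy goes from 12.6 kcal/mol to 16.9 kcal/mol; the shift is +4.3 kcal/mol. Within the class, over 137 counted steps, shifts run from +1.7 kcal/mol to +3.9 kcal/mol in eight cases of ten, with a median of +3.2 kcal/mol; this step, one of those counted, lies over that span. Given a further step of the class, its reaction energy at B3LYP-D3(BJ)/def2-SVP plus 3.2 kcal/mol stands for the one at B3LYP-D3(BJ)/def2-TZVP, with a margin of 1.5 kcal/mol, that span's farthest reach from its median; such a margin covers the move from one level to the other and says nothing of the error left at the second. This step by the rule: 12.6 kcal/mol plus 3.2 kcal/mol comes to 15.8 kcal/mol, against 16.9 kcal/mol at B3LYP-D3(BJ)/def2-TZVP, 1.1 kcal/mol away, inside the margin; a step beyond the span's end nearer the median can still lie inside the margin, which is the span's longer side.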